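Start with what the drawing shows and nothing else. In `N#CC/[CH:4]=[S+:9]/[O-:1]` the carbon C4 carries a hydrogen and a cyanomethyl group and stands double-bonded to the sulfur S9. S9 bears the formal positive charge, and its neighbour O1 bears the formal negative charge. In `C[C:7]#[C:6]Br` the triple bond joins C6, which carries bromine, to C7, which carries a methyl group.

What has to be known first is which atoms can meet. The ends of the three-atom chain are C4 and O1, the ends of the triple bond are C6 and C7, and a five-membered ring can close in two ways. The bromo-bearing carbon at oxygen path forms C4-C7 and O1-C6 and ends in `C[C:7]1=[C:6](Br)[O:1][S:9][C@H:4]1CC#N`. The bromo-bearing carbon at carbon path forms C4-C6 and O1-C7 and ends in `CC1=C(Br)[C@H](CC#N)SO1`. Both rings hold the same five atoms, and the two products differ only in where bromine and methyl stand.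

What can the structures alone say about the choice between these two? The forecaster reasoned that O1 would be the nucleophilic end of the chain and C4 the electrophilic end. It reasoned that the lone pairs on bromine would push electron density onto C7 and that C6 would be left as the electrophilic alkyne carbon. The forecaster expected that O1 would pair with C6 and C4 with C7. The forecaster judged that C4 would already be the busier site for a new bond, and that methyl would suit that site better than bromine. The forecaster expected that the bromo-bearing carbon at oxygen path would have the lower barrier, and it guessed a definite size for the gap.

What follows is electronic energy at ωB97M-V/def2-TZVP on geometries from B3LYP-D3(BJ)/def2-SVP in the gas phase wherever nothing else is named, with each barrier counted from the separated molecules. On the barriers themselves: the blind forecast that the bromo-bearing carbon at oxygen path would have the lower barrier does not hold: the barrier in electronic energy above the separated molecules at ωB97M-V/def2-TZVP//B3LYP-D3(BJ)/def2-SVP in the gas phase on the bromo-bearing carbon at carbon path, 18.8 kcal/mol, is lower than that on the bromo-bearing carbon at oxygen path, 23.5 kcal/mol. The blind forecast of 2.5 kcal/mol for the gap by which the bromo-bearing carbon at oxygen path would lie below the other, both barriers taken in electronic energy above the separated molecules at ωB97M-V/def2-TZVP//B3LYP-D3(BJ)/def2-SVP in the gas phase, came out 7.2 kcal/mol too large.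

What, then, is the gap itself? The bromo-bearing carbon at carbon path is favoured over the bromo-bearing carbon at oxygen path, of the paths computed, and the barrier in electronic energy above the separated molecules at ωB97M-V/def2-TZVP//B3LYP-D3(BJ)/def2-SVP in the gas phase of the bromo-bearing carbon at oxygen path lies 4.7 kcal/mol above that of the bromo-bearing carbon at carbon path.

Is a gap in barriers all that separates the two paths? The two rings hold their atoms in a different sequence, and each side of the fork has its own end point. The reaction energy in electronic energy between the separate, relaxed molecules of the two sides at ωB97M-V/def2-TZVP//B3LYP-D3(BJ)/def2-SVP in the gas phase on the bromo-bearing carbon at carbon path, -62.0 kcal/mol, is lower than that on the bromo-bearing carbon at oxygen path, -57.8 kcal/mol.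

Next, what does each saddle point look like? In each, the reacting atoms form a ring of five atoms. The bond orders are of Wiberg's kind, in the IAO basis and the charges are IAO charges, at B3LYP-D3(BJ)/def2-SVP. How far along the way does each path stand there? The transition state is early in both paths. And do the two saddle points part in the bonds being made or at the ends of the chain? The two paths are about the same in the mean share of their change in bond order that the two forming bonds have made, the charge on C4, the charge on O1 and the synchronicity, all at the transition state.

The atoms still to be asked about are C6 and C7, which change partners from one path to the other. The calculation has a charge of -0.25 e on C6 at the transition state of the bromo-bearing carbon at carbon path and a charge of 0.06 e on C7. The two atoms then show a charge of -0.13 e on C6 at the transition state of the bromo-bearing carbon at oxygen path and a charge of -0.08 e on C7.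

One question is left: what the method behind the geometries gives for the two barriers. The barrier in electronic energy above the separated molecules at B3LYP-D3(BJ)/def2-SVP in the gas phase on the bromo-bearing carbon at oxygen path, 13.2 kcal/mol, is higher than that on the bromo-bearing carbon at carbon path, 8.3 kcal/mol.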